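The forecaster reasoned that the ketene carbon would be the most electrophilic site on offer. What has to be known at the outset is what is drawn: `CC(C)[C:10](=[O:9])[CH:7]=[C:3]=[O:1].C[C:4]#[CH:6]>>CC(C)[c:10]1[o:9][c:4](C)[cH:6][c:3](=[O:1])[cH:7]1`. As drawn, from left to right, this step is a [4+2] cycloaddition of an alpha-oxoketene with an alkyne to a 4H-pyran-4-one. Partner A is `CC(C)[C:10](=[O:9])[CH:7]=[C:3]=[O:1]`, which bears O1, C3, C7, O9 and C10, and partner B is `[CH:6]#[C:4]C`, which bears C4 and C6. In partner A the carbonyl oxygen O9 is bonded to C10, C10 to C7, and C7 to the ketene carbon C3, which carries O1. Partner B has the triple bond C4-C6, with a methyl group on C4 and a hydrogen on C6. Two bonds form, O9-C4 and C3-C6. The product holds a six-membered ring.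

The forecaster reasoned that O9 would be the nucleophilic end of the chain from O9 to C3. It reasoned that C6 would be the better nucleophilic end of the alkyne. The forecaster argued that bond formation at C6 would leave positive character on C4, where the methyl group should help. The forecaster expected C3-C6 to form ahead of O9-C4 for that reason. At the saddle point C3-C6 should be the shorter contact, and O9-C4 should still lag, with the oxygen only beginning to lean toward C4. The forecaster reasoned that an alkyne with no activating group would be a sluggish partner, and that this would keep the barrier up despite the electrophilic ketene. The forecaster concluded that a very exothermic step with its second bond barely begun should have a transition state that looks like the reactants, and that it would be early.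

What has to be known next is the height of the climb, and for that a convention is needed. Energies are given in electronic energy at ωB97M-V/def2-TZVP//B3LYP-D3(BJ)/def2-SVP in the gas phase, unless something else is named, and a barrier is counted from the complex of the two partners. This step faces a barrier in electronic energy above the complex of the two partners at ωB97M-V/def2-TZVP//B3LYP-D3(BJ)/def2-SVP in the gas phase that comes to 24.5 kcal/mol. The blind forecast of 27.0 kcal/mol for the barrier in electronic energy above the complex of the two partners at ωB97M-V/def2-TZVP//B3LYP-D3(BJ)/def2-SVP in the gas phase lies 2.5 kcal/mol over the calculated value. Is the top of that climb a genuine saddle point? The optimised structure has a single imaginary frequency of 420i cm-1. What lies at the other end of the path? The step comes with a reaction energy of -54.7 kcal/mol in electronic energy between the minima at the two ends of the path at ωB97M-V/def2-TZVP//B3LYP-D3(BJ)/def2-SVP in the gas phase. How do the two orbital pairings compare? The gap from the HOMO of partner A to the LUMO of partner B at B3LYP-D3(BJ)/def2-SVP, 8.2 eV, is larger than the gap from the HOMO of partner B to the LUMO of partner A at B3LYP-D3(BJ)/def2-SVP, 5.7 eV. Behind the second gap stand the HOMO of partner B at -7.3 eV at B3LYP-D3(BJ)/def2-SVP and the LUMO of partner A at -1.6 eV at B3LYP-D3(BJ)/def2-SVP.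

What of the two new contacts at the saddle point? Each has to be asked about in turn, beginning at the ketene carbon. The optimised saddle point has C3-C6 measuring 2.02 Å at the transition state. The forecast of 2.10 Å for C3-C6 is 0.08 Å longer than the calculated value and counts as a hit. Now the contact at the oxygen. Here the structure has O9-C4 measuring 2.32 Å. On that distance, the forecast of 2.65 Å for O9-C4 is 0.33 Å longer than the calculated value. A length needs a scale. The closed ring has C3-C6 measuring 1.47 Å at the product end of the path and O9-C4 measuring 1.36 Å.

How much bonding stands behind those distances? By bond order is meant the Wiberg bond order in the IAO basis, by charge the IAO charge, at B3LYP-D3(BJ)/def2-SVP. The saddle point carries C3-C6 with a bond order of 0.37 at the transition state and O9-C4 with a bond order of 0.13. Among the bonds already present, the structure has C10-C7 with a bond order of 1.22, O9-C10 with a bond order of 1.62 and C7-C3 with a bond order of 1.43. Beside them stand C3-O1 with a bond order of 1.92 and C4-C6 with a bond order of 2.46. Does charge pass between the partners? Partner B has given up 0.20 e of charge at the transition state, and partner A has taken up 0.20 e of charge at the transition state. Which contact carries the motion over the top? Of the stretching of the two forming bonds in the imaginary mode, C3-C6 makes up 79%. Over what course do the bonds change? Along the path the bonds change in one stage. How far have the two forming bonds come at the top? C3-C6 has covered 34% of the way to its product bond order at the transition state, and O9-C4 has covered 12% of the way to its product bond order. On average the two forming bonds stand at 23% of their change in bond order. The structure has a synchronicity of 0.52 at the transition state. The blind forecast that the transition state would be early holds: the saddle point is early.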